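At what point of its path does the saddle point of `C[C:3](=[O:8])[N-:2][N+:7]#[C:9]C(F)F>>C[c:3]1[o:8][c:9](C(F)F)[n:7][n:2]1` lie, and where does that place this step among the steps of its class?

C9-O8 is the one bond that has to be made, and the drawn structures mark no bond as broken. Three bonds change their order in the same step: N2-C3 rises to a double bond, C9-N7 drops to a double bond, and C3-O8 drops to a single bond. As drawn, from left to right, this step is a ring closure of an N-acyl nitrile imine to a 1,3,4-oxadiazole.

The reactant `C[C:3](=[O:8])[N-:2][N+:7]#[C:9]C(F)F` is an open-chain molecule with no ring. C3 carries O8 as its carbonyl oxygen, a methyl group, and N2. N2 bears the formal negative charge and has no further substituent: its two neighbours are C3 and N7. N7 bears the formal positive charge and is joined to N2 by a single bond and to C9 by a triple bond. C9 carries, beside N7, a difluoromethyl group, which is a carbon with two fluorine atoms and one hydrogen. Read along the chain, the reacting atoms run O8, C3, N2, N7, C9. O8 and C9 are the two ends of that run, so the new bond C9-O8 closes a ring. The step has one reactant and one product, and both hold the same atoms.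

The product `C[c:3]1[n:2][n:7][c:9](C(F)F)[o:8]1` has a five-membered ring and carries no formal charges. Its ring holds one oxygen, two nitrogens and two carbons. In it O8 stands between C3 and C9, and N2 and N7 stand next to each other, joined by the bond that they share in the reactant. The substituents stay where they were: the methyl group on C3, the difluoromethyl group on C9. N2 and N7 carry no substituent in the product. No bond within either substituent changes.

Energies are electronic, at B3LYP-D3(BJ)/def2-SVP in the gas phase, counted from the minimum at the reactant end of the path; how far a bond has come means the share made of its change in Wiberg bond order between the path's two ends. 7.5 kcal/mol is the barrier, -34.5 kcal/mol the reaction energy. At the saddle point C9-O8 measures 2.32 Å (bond order 0.21). 15%: so far the forming bond has come at the saddle point; over 97 steps of the class, computed alike, the median is 16%, and the middle eight tenths run from 15% to 17%: this step lies at the lower edge of that span, within a point of its end. Halved at the median of their reaction energies, -31.8 kcal/mol, these steps show a median of 16% at the saddle points of the more downhill half and of 16% in the other half: within a point of each other: in this class the two halves do not part; this step is of the more downhill half. Three classes, computed alike and ordered by their median reaction energies, each with that median and, behind it, the median of how far the bonds have come at its saddle points: 156 steps of the kind a 1,3-dipolar cycloaddition of a nitrile imine to an alkyne: -108.0 kcal/mol, 15%; this step's own class, 97 steps: -31.8 kcal/mol, 16%; 138 steps of the kind a [1,5]-sigmatropic shift of an acyl group around a cyclopentadiene ring: -1.4 kcal/mol, 50%. In this step's class the bonds have come within one point of the class's median in eight of ten or more of the steps: so much to allow for on a next step of the class. B3LYP-D3(BJ)/def2-SVP puts this step's reaction energy too high: on the same geometries ωB97M-V/def2-TZVP gives -44.7 kcal/mol. At ωB97M-V/def2-TZVP the median reaction energy for this step's class would be about -41 kcal/mol in place of -31.8 kcal/mol.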